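`O=c1o[cH:4][cH:8][cH:9][cH:5]1.Cc1ccc([CH:7]=[CH2:2])cc1>>Cc1ccc([C@H:7]2[C@@H:5]3C(=O)O[C@@H:4]([CH:8]=[CH:9]3)[CH2:2]2)cc1`

`O=c1o[cH:4][cH:8][cH:9][cH:5]1.CNC(=O)[CH:7]=[CH2:2]>>CNC(=O)[C@H:7]1[C@@H:5]2C(=O)O[C@@H:4]([CH:8]=[CH:9]2)[CH2:2]1`

Taken from left to right as drawn, each of the two reactions is a Diels-Alder reaction of a 2-pyrone with an alkene.

The 4-methylphenyl member and the methylcarbamoyl member share their left-hand pyrone, `O=c1cccco1`, a six-membered ring that holds one oxygen atom and a carbonyl carbon bonded to that oxygen. In its labelled form, `O=c1o[cH:4][cH:8][cH:9][cH:5]1`, the chain C4, C8, C9, C5 runs from the carbon on the ring oxygen to the carbon on the carbonyl carbon. The other molecule on the left-hand side of each reaction is an alkene with C2 as its unsubstituted methylene end and C7 as the carbon that bears the group: `[CH2:2]=[CH:7]c1ccc(C)cc1` in the 4-methylphenyl member, `[CH2:2]=[CH:7]C(=O)NC` in the methylcarbamoyl member. The right-hand side of each reaction is one molecule, a bicyclic lactone with C4 and C5 as its bridgeheads: `Cc1ccc([C@@H:7]2[CH2:2][C@@H:4]3[CH:8]=[CH:9][C@H:5]2C(=O)O3)cc1` in the 4-methylphenyl member, `CNC(=O)[C@@H:7]1[CH2:2][C@@H:4]2[CH:8]=[CH:9][C@H:5]1C(=O)O2` in the methylcarbamoyl member. Two bonds form in both reactions: C5-C7 and C4-C2. No bond breaks. C5-C9 drops to a single bond, C8-C4 drops to a single bond and C7-C2 drops to a single bond, while C9-C8 rises to a double bond. The one group that is changed, 4-methylphenyl in one member and methylcarbamoyl in the other, sits directly on C7, an atom whose bonds change. On the left-hand side C7 bears it as an alkene carbon; on the right-hand side C7 bears it as a ring carbon next to the bridgehead C5.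

For both members the reaction energy is taken between the separate, relaxed molecules of the two sides, right-hand side less left-hand side; two reaction energies within 1.0 kcal/mol of each other are too close to call; otherwise the more negative one is named as the lower; the four reaction energies are electronic energies, computed for the gas phase; the four numbers rest on the structures optimised at B3LYP-D3(BJ)/def2-SVP.

The 4-methylphenyl member has a reaction energy of -25.1 kcal/mol at M06-2X/def2-TZVP, the methylcarbamoyl member one of -27.3 kcal/mol; the methylcarbamoyl member's reaction energy is the lower of the two, by 2.2 kcal/mol.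

At ωB97M-V/def2-TZVP, -29.1 kcal/mol is computed as the reaction energy of the 4-methylphenyl member, -30.8 kcal/mol as that of the methylcarbamoyl member; the two differ by 1.7 kcal/mol, with the methylcarbamoyl member the lower.

The difference, the methylcarbamoyl member's reaction energy less the 4-methylphenyl member's, is what a formal exchange would cost or give: the methylcarbamoyl member's reaction forwards together with the 4-methylphenyl member's backwards.

The shifts from M06-2X/def2-TZVP to ωB97M-V/def2-TZVP are -4.0 kcal/mol (the 4-methylphenyl member) and -3.5 kcal/mol (the methylcarbamoyl member); that takes the difference from -2.2 kcal/mol to -1.7 kcal/mol: a change of 0.5 kcal/mol.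

The count for this class covers 168 pairs built from 123 reactions: a reaction energy shifts by 3.8 kcal/mol in the median, a difference by 0.3 kcal/mol (sizes only); eight in ten differences change by 0.5 kcal/mol at most; for the 108 pairs that can be ranked at M06-2X/def2-TZVP, the ranking at ωB97M-V/def2-TZVP is the same in 97, reversed in none and too close to call in 11; this pair was itself counted for the class.

In the case of one more pair from this class, the difference at ωB97M-V/def2-TZVP can be put equal to the one at M06-2X/def2-TZVP, a rule that is off by 0.5 kcal/mol or less eight times out of ten; the lower member stays the lower in 97 of 108 pairs that can be ranked; for a single reaction energy the median shift is 3.8 kcal/mol: at least twice a difference's 0.3 kcal/mol; the accuracy of either level is not what these counts test.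

Held against that rule, this pair's difference changes by 0.5 kcal/mol, within the rule's 0.5 kcal/mol; and the methylcarbamoyl member keeps the lower reaction energy from M06-2X/def2-TZVP to ωB97M-V/def2-TZVP.

How often such an estimate holds was counted on some computed cases of the class; for further cases it may hold less often.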